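Exam question: what happens, bond by bond, in the step `Fc1c(F)c(F)c([C:1]#[N+:3][CH2-:9])c(F)c1F.Fc1cc(F)cc([C:8]#[N:4])c1>>Fc1cc(F)cc([C:8]2=[N:4][CH2:9][N:3]=[C:1]2c2c(F)c(F)c(F)c(F)c2F)c1`?

How far have the two new bonds come when the path reaches its saddle point?

The step drawn here, read from left to right, is a 1,3-dipolar cycloaddition of a nitrile ylide to a cyano group.

Partner A is `[CH2-:9][N+:3]#[C:1]c1c(F)c(F)c(F)c(F)c1F`, which bears C1, N3 and C9, and partner B is `[N:4]#[C:8]c1cc(F)cc(F)c1`, which bears N4 and C8. In the drawing, C1 carries a phenyl ring with five fluorines, C8 carries a phenyl ring with two fluorines, and C9 is a methylene end with a formal negative charge, bonded to the positively charged N3. Two bonds form, C1-C8 and C9-N4. The product holds a five-membered ring. Which of the new bonds has come further at the saddle point? What becomes of C8-N4, which like C1-N3 is drawn triple at the start and double in the product, and of C9-N3? Which partner gives electrons?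

By bond order is meant the Wiberg bond order in the IAO basis, by charge the IAO charge, at B3LYP-D3(BJ)/def2-SVP. The optimised saddle point has 2.20 Å for C1-C8 and 2.34 Å for C9-N4 at the transition state. For comparison, the calculation has C1-C8 measuring 1.50 Å at the product end of the path and C9-N4 measuring 1.44 Å. How far has each bond come? The bond order of C1-C8 at the transition state, 0.26, and that of C9-N4, 0.25, are about the same, and on average the two forming bonds stand at 25% of their change in bond order at the transition state. At the transition state, C1-C8 and C9-N4 are about equally far along. The bonds present from the start stand at a bond order of 2.56 for C8-N4 at the transition state and a bond order of 1.47 for C9-N3. The saddle point is early, and the path runs in one stage.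

Now the flow of electrons. The gap from the HOMO of partner A to the LUMO of partner B at B3LYP-D3(BJ)/def2-SVP, 3.7 eV, is smaller than the gap from the HOMO of partner B to the LUMO of partner A at B3LYP-D3(BJ)/def2-SVP, 5.5 eV. At the methylene end, the calculation places C9 with a charge of -0.25 e at the reactant end of the path beside C9 with a charge of -0.14 e at the transition state. At the cyano nitrogen, it places N4 with a charge of -0.22 e at the reactant end of the path beside N4 with a charge of -0.28 e at the transition state.

What does the climb cost? Unless something else is named, an energy here is an electronic energy at ωB97M-V/def2-TZVP on geometries from B3LYP-D3(BJ)/def2-SVP in the gas phase and a barrier is counted from the complex of the two partners. Bending each partner into shape comes first: the electronic distortion energy of partner A at B3LYP-D3(BJ)/def2-SVP in the gas phase, 18.2 kcal/mol, is larger than that of partner B, 6.3 kcal/mol. Set against this stands an electronic interaction energy of -21.4 kcal/mol between the two distorted partners at the transition state at B3LYP-D3(BJ)/def2-SVP in the gas phase. How high is the saddle point? The calculation gives a 17.1 kcal/mol barrier in electronic energy above the complex of the two partners at ωB97M-V/def2-TZVP//B3LYP-D3(BJ)/def2-SVP in the gas phase. Where does the step end? It closes with a reaction energy that comes to -55.9 kcal/mol in electronic energy between the minima at the two ends of the path at ωB97M-V/def2-TZVP//B3LYP-D3(BJ)/def2-SVP in the gas phase.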